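Student: In this step, which atoms get new partners, and what sits on them?

Tutor: Read the groups off the drawing: `Cl[C:2]([CH:6]=[CH2:1])=[CH2:9].O=C(C(F)(F)F)[CH:7]=[CH2:4]>>O=C(C(F)(F)F)[C@H:7]1[CH2:9][C:2](Cl)=[CH:6][CH2:1][CH2:4]1`. As drawn, from left to right, this step is a Diels-Alder reaction.

The diene is a chain of four carbons, C9, C2, C6 and C1, with its double bonds at C2-C9 and C1-C6. Its two ends, C9 and C1, are methylene ends. Chlorine sits on C2, next to C9, and C6, next to C1, carries one hydrogen. The dienophile has its double bond at C4-C7: C4 is a methylene end, and C7 carries one hydrogen and the trifluoroacetyl group.

The product side holds one molecule, a cyclohexene with a six-membered carbon ring running C7, C9, C2, C6, C1, C4. Two bonds form, C1-C4 and C9-C7, each joining an end of the diene to a carbon of the dienophile. C2-C9, C1-C6 and C4-C7 each drop to a single bond, and C6-C2 rises to a double bond, with chlorine on C2. C7, now a ring carbon bearing the trifluoroacetyl group, is drawn as a stereocentre.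

One set of geometries, optimised at B3LYP-D3(BJ)/def2-SVP, serves both levels; a reaction energy is the difference between the separate, relaxed molecules of the two sides; all energies are electronic energies in the gas phase. For this step the calculation gives a reaction energy of -39.7 kcal/mol at B3LYP/def2-SVP and of -47.0 kcal/mol at B3LYP-D3(BJ)/def2-SVP: a shift of -7.3 kcal/mol. Among the 4,069 steps counted for this class, the shift has a median of -9.3 kcal/mol, eight of ten from -11.3 kcal/mol to -7.7 kcal/mol; this step, one of those counted, lies over that span. For a further step in this class, take 9.3 kcal/mol off the value at B3LYP/def2-SVP, and the result estimates that step's reaction energy at B3LYP-D3(BJ)/def2-SVP, give or take 2.0 kcal/mol (how far that span reaches from its median); it is the shift's spread that the margin measures: how near either level comes to the true value is another matter. For this step the rule yields -39.7 kcal/mol less 9.3 kcal/mol, that is -49.0 kcal/mol, where B3LYP-D3(BJ)/def2-SVP gives -47.0 kcal/mol; the difference, 2.0 kcal/mol, is inside the margin; since the margin is the span's longer side, a step beyond the end nearer the median can still lie inside it.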